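`COc1ccc(-[c:6]2[n:8][s:1][c:7](=O)[o:3]2)cc1`

How does the barrier for this ring opening respond when the group on C6 is changed from 4-methoxyphenyl to tert-butyl?

The two structures differ in one place only, and it helps to see that place clearly before anything else. One molecule, `COc1ccc(-[c:6]2[n:8][s:1][c:7](=O)[o:3]2)cc1`, carries a 4-methoxyphenyl group on C6; the other, `CC(C)(C)c1nsc(=O)o1`, carries a tert-butyl group there. The rest of each molecule is the same five-membered ring. Now read the reaction off the drawing: `COc1ccc(-[c:6]2[n:8][s:1][c:7](=O)[o:3]2)cc1>>COc1ccc([C:6]#[N+:8][S-:1])cc1.O=[C:7]=[O:3]`. The tert-butyl member goes through the same change of bonds, with its own group in place. Two ring bonds break, C6-O3 and S1-C7, and the ring gives up carbon dioxide. The varied group sits directly on C6, an atom at one end of a breaking bond.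

Three things are open. How high is the barrier in each member? What do the two breaking bonds do at each transition state? Where does the step end?

Take the barrier to begin with. Unless something else is named, an energy here is an electronic energy at ωB97M-V/def2-TZVP on geometries from B3LYP-D3(BJ)/def2-SVP in the gas phase, and a barrier is counted from the reactant at its lowest located minimum. In the calculation, going from the 4-methoxyphenyl member to the tert-butyl member lowers the barrier in electronic energy above the reactant at its lowest located minimum at ωB97M-V/def2-TZVP//B3LYP-D3(BJ)/def2-SVP in the gas phase by 2.2 kcal/mol, from 40.5 kcal/mol to 38.3 kcal/mol.

Now look at each transition state. The group stands on C6. The bond to ask about next is C6-O3, with S1-C7 set beside it. The bond orders are of Wiberg's kind, in the IAO basis, at B3LYP-D3(BJ)/def2-SVP. Which of these two bonds has moved further from the reactant in each member? At the transition state of the 4-methoxyphenyl member, C6-O3 is further along than S1-C7. Turning to the other member, at the transition state of the tert-butyl member, S1-C7 is less advanced than C6-O3. And where on the path does each saddle point stand? The transition state is late in both members. What about the amount of change in each bond, and how evenly the two bonds change, from one member to the other? The two members are about the same in the mean share of their change in bond order that the two breaking bonds have made, the share of its change in bond order that C6-O3 has made, the share of its change in bond order that S1-C7 has made and the synchronicity, all at the transition state.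

Then comes the end of the step, the separated molecules on the right-hand side of the reaction. Here the calculation shows that the reaction energy in electronic energy between the separate, relaxed molecules of the two sides at ωB97M-V/def2-TZVP//B3LYP-D3(BJ)/def2-SVP in the gas phase for the 4-methoxyphenyl member, 21.8 kcal/mol, and that for the tert-butyl member, 21.8 kcal/mol, are about the same.

Finally, set the barrier change beside the comparison from the method behind the geometries: the barrier in electronic energy above the reactant at its lowest located minimum at B3LYP-D3(BJ)/def2-SVP in the gas phase for the 4-methoxyphenyl member, 33.4 kcal/mol, is higher than that for the tert-butyl member, 32.1 kcal/mol.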